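I start from the drawing: `[cH:10]1[cH:8][n:4][n:9][cH:5][n:6]1.COB(OC)[CH:11]=[CH2:3]>>COB(OC)[C@@H:11]1[C@H:8]2[CH:10]=[N:6][C@H:5]([N:9]=[N:4]2)[CH2:3]1`. The forecaster thought that a ring with three nitrogens would be strongly short of electrons and that it would pair reasonably with this alkene. As drawn, from left to right, this step is a Diels-Alder reaction of an azine with an alkene or allene. Partner A is `[cH:10]1[cH:8][n:4][n:9][cH:5][n:6]1`, which bears N4, C5, N6, C8, N9 and C10, and partner B is `[CH2:3]=[CH:11]B(OC)OC`, which bears C3 and C11.

I read the atoms next. C5 sits between N9 and N6. C8 has N4 and C10 as neighbours. The dimethoxyboryl group stands on C11, and C3 is the methylene end. Two bonds form: C8-C11 and C5-C3. N4-N9 rises to a double bond, and C10-N6 rises to a double bond. C8-N4, N9-C5, C10-C8 and C5-N6 drop to single bonds. C11-C3 drops to a single bond. In the drawn product, three two-atom bridges link C8 and C5: N4 with N9, C10 with N6, and C11 with C3. That much I can commit to from the drawing alone.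

Now the forecast itself, step by step. The forecaster reasoned, probably wrongly since nucleophiles usually add to this ring at C10, that C5 would be the most electrophilic carbon of partner A, with its two nitrogen neighbours. It reasoned that C8 would be less activated with only one. The forecaster argued that the empty orbital on boron would pull density from C11. The forecaster mistakenly thought that the nucleophilic character would then rest on C3, whereas the pull of that empty orbital makes C3 the electrophilic end of the alkene. From that mistaken premise it reasoned that C5 and C3 would be the matched pair. The forecaster expected a clearly shorter C5-C3 distance at the transition state and a clearly longer C8-C11 distance.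

On to the height of the barrier. The forecaster judged that the dimethoxyboryl group would be no strong donor. It reasoned that the step would behave roughly like the parent ring with an unactivated alkene. The forecaster assumed that the ring would pay on the way up for the conjugation it would give up. From these points it guessed a figure for the barrier. The forecaster reasoned that bond making would be advanced at one end and only beginning at the other. It reasoned that the ring would be only partly disrupted at the top. The forecaster concluded that the transition state would be central.

I turn to the calculation. The path has a single stage. Where do the new bonds stand at the transition state? I take the bond to C11 to begin with, and the optimised structure has C8-C11 measuring 2.18 Å at the transition state. The forecast of 2.50 Å for C8-C11 is 0.32 Å longer than the calculated value. The bond to C3 comes next, with C5-C3 measuring 2.06 Å. The forecast of 2.15 Å for C5-C3 is 0.09 Å longer than the calculated value and counts as a hit. For scale, I find C8-C11 measuring 1.58 Å at the product end of the path and C5-C3 measuring 1.56 Å.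

Now I want bond orders and charges. The charges are IAO charges and the bond orders are of Wiberg's kind, in the IAO basis, at B3LYP-D3(BJ)/def2-SVP. The new bonds show C8-C11 with a bond order of 0.36 at the transition state and C5-C3 with a bond order of 0.44. What do the ring bonds look like at that point? I read N4-N9 with a bond order of 1.63 and C10-N6 with a bond order of 1.64. Around them stand C8-N4 with a bond order of 1.24, N9-C5 with a bond order of 1.20 and C10-C8 with a bond order of 1.20. The ring also has C5-N6 with a bond order of 1.22. Partner B has C11-C3 with a bond order of 1.45.

What has moved between the partners? Partner A has taken up 0.08 e of charge at the transition state, and partner B has given up 0.08 e of charge at the transition state.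

How far have the forming bonds come? C8-C11 stands at 40% of its change in bond order at the transition state, and C5-C3 stands at 47% of its change in bond order. On average the two forming bonds stand at 43% of their change in bond order. The blind forecast that the transition state would be central holds: the transition state is central.

Last come the energies. Here the level is ωB97M-V/def2-TZVP//B3LYP-D3(BJ)/def2-SVP in the gas phase, energies are told in enthalpy and a barrier is measured from the separated molecules, save where something else is named. The step ends with a -15.1 kcal/mol reaction energy at ωB97M-V/def2-TZVP//B3LYP-D3(BJ)/def2-SVP in the gas phase, in enthalpy, between the separate, relaxed molecules of the two sides. How high is the climb on the way there? The calculation gives a 17.4 kcal/mol barrier at ωB97M-V/def2-TZVP//B3LYP-D3(BJ)/def2-SVP in the gas phase, in enthalpy, above the separated molecules. The blind forecast of 25.0 kcal/mol for the barrier in enthalpy above the separated molecules at ωB97M-V/def2-TZVP//B3LYP-D3(BJ)/def2-SVP in the gas phase lies 7.6 kcal/mol over the calculated value.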